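A benzene ring with methoxy substituents and a fused bicycle of imidazole and thiazole rings meet at a single bond, and the fused bicycle also carries an alkene that leads on to a chlorinated oxindole with a methyl group on its nitrogen. The whole molecule is this: `COc1cc[c:2]([O:5]C)[c:6](-[c:1]2[c:3](/[CH:4]=C3/C(=O)N(C)c4ccc(Cl)cc43)n3ccsc3[n:7]2)[cH:8]1`. The moving part is the C6-C1 bond. No bond forms or breaks: this is the passage of two linked aromatic rings through a common plane. Around C6-C1, C8 bears a hydrogen, C2 bears a methoxy group, N7 is bare and C3 bears an alkene or imine carbon. The sulfur of the thiazole ring lies at the far end of the bicycle, bonded to the fusion carbon that also holds N7. The atoms to follow are O5 of the methoxy group on the benzene ring, H8 on that ring, and H4 on the alkene. A neural network potential named OrbMol v2 produced both energies and geometries. The drawing leaves several matters open. Which edge of the benzene ring passes which edge of the bicycle? How far do the rings stand from a shared plane at each of the three points? Which contacts come tightest on the way through? Does the bond between the rings stretch, and does the angle at C6 open? What does the turn cost, and do its ends differ in energy?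

At the saddle point C2 faces N7 and C8 faces C3. The twist of one ring against the other reads 8° at the saddle, against about 45° in the form it leaves and about 60° in the form it reaches. At the saddle point the torsion C2-C6-C1-C3 comes to 170°. On the edge where C2 faces N7, the closest contact at the transition state is O5···N7 at 2.65 Å. Where C8 passes C3, the nearest approach is H8···H4 at 1.94 Å. C6-C1 is 1.47 Å in the form it leaves, 1.48 Å at the saddle and 1.47 Å in the form it reaches. The angle C2-C6-C1 runs from 122° in the form it leaves to 123° in the transition structure and to 121° in the form it reaches. The potential was built to copy ωB97M-V/def2-TZVPD. The energies complete the walk along this single turn. Counting starts at the starting minimum, with gas-phase electronic energy. The passage requires a climb of 4.8 kcal/mol to the saddle point. The path was followed from a single initial conformer. The end minus the start is 0.7 kcal/mol, too little to call one the lower. A second flat form, C2 beside C3, was left out.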